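In `CC[C@@H:9]([CH:2]=[CH2:1])[O:5][C:8](C)=[CH2:4]` the oxygen O5 links two unsaturated fragments. On one side stands C9, which bears an ethyl group and the vinyl unit made of C2 and C1. On the other side stands C8, which bears a methyl group and the methylene end C4. The product `CC/[CH:9]=[CH:2]/[CH2:1][CH2:4][C:8](C)=[O:5]` is a ketone with a trans double bond in its chain.

Which bonds must change? C4-C1 forms and O5-C9 breaks. C8-O5 rises to a double bond, and so does C9-C2. C4-C8 drops to a single bond, and so does C2-C1. The reacting atoms form a ring of six atoms at the transition state, and its shape is a boat.

How high would one place the climb from the structures alone? The forecaster reasoned that the methyl group on C8 would lower the barrier slightly. It reasoned that the ethyl group on C9 would cost the boat hardly anything. The boat shape itself was expected to add to the barrier, since the two fragments would lie eclipsed over one another. For the reaction energy, the forecaster argued that the new carbonyl double bond and the new carbon-carbon single bond should outweigh the bonds given up. A further gain was expected from the more substituted trans alkene.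

An energy needs its convention: the level is ωB97M-V/def2-TZVP//B3LYP-D3(BJ)/def2-SVP in the gas phase and the energies are given in electronic energy, unless something else is named; a barrier is counted from the reactant at its lowest located minimum. The saddle point stands at a barrier in electronic energy above the reactant at its lowest located minimum at ωB97M-V/def2-TZVP//B3LYP-D3(BJ)/def2-SVP in the gas phase that comes to 34.4 kcal/mol. On that height, the blind forecast of 30.0 kcal/mol for the barrier in electronic energy above the reactant at its lowest located minimum at ωB97M-V/def2-TZVP//B3LYP-D3(BJ)/def2-SVP in the gas phase was 4.4 kcal/mol too low. The blind forecast of -21.0 kcal/mol for the reaction energy in electronic energy between the separate, relaxed molecules of the two sides at ωB97M-V/def2-TZVP//B3LYP-D3(BJ)/def2-SVP in the gas phase was 1.8 kcal/mol too low, which counts as a hit.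

What does the same saddle point give in the other kinds of energy? With zero-point energy, going from electronic energy to electronic energy with zero-point energy at B3LYP-D3(BJ)/def2-SVP in the gas phase lowers the barrier, counted from the reactant at its lowest located minimum, by 1.3 kcal/mol. One kind further, going from electronic energy to enthalpy at B3LYP-D3(BJ)/def2-SVP in the gas phase lowers the barrier, counted from the reactant at its lowest located minimum, by 1.6 kcal/mol. The harmonic free energy yields a barrier in free energy (harmonic, 1 atm) above the reactant at its lowest located minimum at ωB97M-V/def2-TZVP//B3LYP-D3(BJ)/def2-SVP in the gas phase that comes to 33.7 kcal/mol.

The standard state of a free energy names the fixed concentration or pressure at which every species is counted. With the low modes treated separately, the calculation arrives at a barrier in free energy (low modes after Grimme, 1 M) above the reactant at its lowest located minimum at ωB97M-V/def2-TZVP//B3LYP-D3(BJ)/def2-SVP in the gas phase that comes to 33.5 kcal/mol.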